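Look at this reaction with me, and begin with the groups that sit on and next to the reacting atoms: `CC[C@@:9]1(c2cccc(C#N)c2)[CH2:8][C:7](=O)[O:6]1>>CC[C:9](c1cccc(C#N)c1)=[CH2:8].O=[C:7]=[O:6]`. As drawn, from left to right, this step is a loss of carbon dioxide from a beta-lactone ([2+2] cycloreversion to an alkene). What do you see on the left? The molecule is built around a four-membered ring of C9, C8, C7 and O6. What sits at each corner? C9 carries no hydrogen: it bears an ethyl group and an aryl ring with a cyano group in the meta position, and besides these it is bonded to C8 and O6. It is also a stereocentre as drawn. C8, next to it, is a plain methylene with two hydrogens and no other substituent. C7 is the carbonyl carbon: it holds its exocyclic oxygen by a double bond and is joined to C8 and O6 by single bonds. O6 is the ring oxygen, and it bears nothing beyond C7 and C9.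

Which bonds have to change? Go round the ring. C8-C7 breaks, and C9-O6 breaks: these two ring bonds share no atom. The remaining two ring bonds stay in place: C8-C9 rises to a double bond, and O6-C7 rises to a double bond. What stands on the right? The ring is gone, and there are two separate molecules. One is `O=[C:7]=[O:6]`, where C7 now bears two oxygens, each by a double bond. The other is `[CH2:8]=[C:9](CC)c1cccc(C#N)c1`, where C8 is a methylene end and C9 no longer is a stereocentre. Barriers from the reactant at its lowest located minimum, in electronic energy, in the gas phase, on geometries optimised at B3LYP-D3(BJ)/def2-SVP. +5.5 kcal/mol: by so much this step's barrier moves from B3LYP-D3(BJ)/def2-SVP, 33.9 kcal/mol, to ωB97M-V/def2-TZVP, 39.4 kcal/mol. Eight of ten of the 166 steps of its class computed alike show a move between +4.3 kcal/mol and +8.0 kcal/mol, with a median of +6.4 kcal/mol: this step lies inside that span. Add the class's median to a barrier at B3LYP-D3(BJ)/def2-SVP: in eight of ten or more of these steps the sum lay within 2.1 kcal/mol of the barrier at ωB97M-V/def2-TZVP; on a next step of the class allow for as much. Tried on this step: 40.3 kcal/mol expected, 39.4 kcal/mol found at ωB97M-V/def2-TZVP: off by 0.9 kcal/mol, inside the allowance.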